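Bonds to make and break in `C[C:8](C)([CH2:5]C1CC1)[N+:2](C)(C)[O-:4]>>C[C:8](C)=[CH:5]C1CC1.C[N:2](C)[OH:4]`: H5-O4 forms, H5-C5 breaks, C8-N2 breaks. The step drawn here, read from left to right, is a Cope elimination. The left side is one molecule, the amine oxide `C[C:8](C)([CH2:5]C1CC1)[N+:2](C)(C)[O-:4]`. N2 carries the formal plus charge and is bonded to two methyl groups, to C8 and to O4, which carries the formal minus charge. C8 is a quaternary carbon: two methyl groups, N2 and C5. C5 is a methylene carbon lying between C8 and a cyclopropyl ring, a three-membered ring as drawn, and H5 is one of its two hydrogens. The right side holds two neutral molecules. In the alkene `C[C:8](C)=[CH:5]C1CC1`, C5-C8 rises to a double bond; C8 now bears two methyl groups, and C5 bears one hydrogen and the cyclopropyl ring. In the hydroxylamine `C[N:2](C)[OH:4]`, N2 bears two methyl groups and O4, and O4 now bears the former H5. On geometries from B3LYP-D3(BJ)/def2-SVP throughout: electronic energies in the gas phase, with barriers from the reactant at its lowest located minimum. The barrier of this step: 13.5 kcal/mol at B3LYP/def2-SVP; 14.0 kcal/mol at B3LYP-D3(BJ)/def2-SVP; the move, +0.5 kcal/mol. Computed alike, 81 steps of its class show a median move of +0.7 kcal/mol; the middle eight tenths reach from -0.2 kcal/mol to +1.6 kcal/mol: this step lies inside that span. A median move of +0.7 kcal/mol is less than the scatter around it: the allowance counts for more than the median; the B3LYP-D3(BJ)/def2-SVP barrier of a next step computed alike is estimated from its B3LYP/def2-SVP barrier by adding the class's median, and 0.9 kcal/mol is the allowance: eight of ten or more of the counted steps lay inside. Left as they are, this step's two barriers are 0.5 kcal/mol apart; the sum comes to 14.2 kcal/mol with the median, 0.2 kcal/mol away: within the allowance. This step belongs to the 81 steps counted. With the geometries unchanged, a better level, ωB97M-V/def2-TZVP, gives this step a barrier of 25.1 kcal/mol.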